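Two bonds have to be made in `CC(Cl)=[C:1]=[O:9].C[C:7](F)=[C:3]=O>>C/C(Cl)=[C:1]1/[O:9][C:3](=O)[C@:7]1(C)F`, C7-C1 and C3-O9, and two double bonds have to give way to single bonds, C7-C3 and C1-O9.

The step drawn here, read from left to right, is a [2+2] cycloaddition of two ketenes to a 4-alkylidene beta-lactone (the diketene type).

One reactant, `CC(Cl)=[C:1]=[O:9]`, is a ketene in which C1 carries two double bonds, one to O9 and one to an unlabelled carbon that bears a methyl group and a chlorine atom. The other reactant, `C[C:7](F)=[C:3]=O`, is a ketene in which C3 carries two double bonds, one to an unlabelled oxygen and one to C7, and C7 bears a methyl group and a fluorine atom. Each ketene takes part through one of its two double bonds: the carbon-oxygen bond C1-O9 in one molecule and the carbon-carbon bond C7-C3 in the other. The remaining double bonds, from C1 to the carbon with the chlorine atom and from C3 to its unlabelled oxygen, stay double as drawn. The new ring in `C/C(Cl)=[C:1]1/[O:9][C:3](=O)[C@:7]1(C)F` is four-membered and runs through C1, O9, C3 and C7. O9 is now a ring oxygen between C1 and C3, C3 is a carbonyl carbon, and C7 is a saturated ring carbon with its methyl group and fluorine atom. The product is drawn with a defined configuration at C7 and a defined geometry at the double bond outside the ring.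

Barriers from the separated molecules, in electronic energy, in the gas phase, on geometries optimised at B3LYP-D3(BJ)/def2-SVP. +2.9 kcal/mol: by so much this step's barrier moves from B3LYP-D3(BJ)/def2-SVP, 9.9 kcal/mol, to ωB97M-V/def2-TZVP, 12.8 kcal/mol. For that change the class's median is +2.4 kcal/mol over 266 steps computed alike; eight of ten lie between +0.7 kcal/mol and +3.4 kcal/mol; this step lies inside that span. Add the class's median to a barrier at B3LYP-D3(BJ)/def2-SVP: in eight of ten or more of these steps the sum lay within 1.7 kcal/mol of the barrier at ωB97M-V/def2-TZVP; on a next step of the class allow for as much. This step's own sum, 12.3 kcal/mol, misses its barrier at ωB97M-V/def2-TZVP by 0.5 kcal/mol: within the allowance.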